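The case under discussion is drawn as `c1ccc([N+:5]#[C-:1])nc1.C[c:11]1[n:4][n:10][c:6](C)[n:7][n:2]1>>C[C@@:11]12/[C:1](=[N:5]\c3ccccn3)[C@@:6](C)([N:10]=[N:4]1)[N:7]=[N:2]2`. The forecaster thought of the terminal isocyanide carbon C1 as behaving like a carbene. As drawn, from left to right, this step is a [4+1] cycloaddition of an isocyanide to a 1,2,4,5-tetrazine. Of the two molecules, partner A is `[C-:1]#[N+:5]c1ccccn1`, which bears C1 and N5, and partner B is `C[c:11]1[n:4][n:10][c:6](C)[n:7][n:2]1`, which bears N2, N4, C6, N7, N10 and C11.

The drawing settles several things before any energy enters. The six-membered ring of partner B holds four nitrogen atoms, N2, N4, N7 and N10, and two carbon atoms, C6 and C11, and each of these carbon atoms bears a methyl group. C6 and C11 are linked through the pair N4 and N10 on one side and through the pair N2 and N7 on the other. In partner A, C1 is bonded only to N5, and N5 carries the pyridyl group at the ring carbon next to the pyridine nitrogen. Two bonds form, C1-C11 and C1-C6, and both end on C1, so a one-atom bridge closes across the ring. In the product as drawn, N2-N7 and N10-N4 are double bonds, C1 and N5 are joined by a double bond, and C6 and C11 are the bridgeheads of a bicycle.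

The forecaster reasoned that the lone pair on C1 would donate into the low-lying empty orbital of the tetrazine. It reasoned that the empty p orbital of C1 would accept density from the ring in return. The forecaster judged the tetrazine to be strongly electron-deficient. It thought the pyridyl group would keep the isocyanide fairly electrophilic. The forecaster expected a balanced donor-acceptor interaction from this pairing. The methyl groups on C11 and C6 should raise the barrier. The forecaster reasoned that any difference between the two forming bonds would have to come from the isocyanide because the ring carbons were equivalent by substitution. It expected donation from the lone pair to run ahead, with one contact appreciably shorter than the other at the transition state. It expected a transition state placed centrally along the path. It guessed a length for each forming bond and a free energy barrier above the complex of the two partners.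

The calculation locates a saddle point with a single imaginary frequency of 329i cm-1. The optimised structure there has a C1-C11 distance of 2.06 Å at the transition state, and the forecast of 2.20 Å for C1-C11 came out 0.14 Å too long, which counts as a hit. Across the ring, at C6, stands a C1-C6 distance of 2.05 Å: the forecast of 2.50 Å for C1-C6 came out 0.45 Å too long. C1-C11 at the transition state, 2.06 Å, and C1-C6, 2.05 Å, are about the same. The blind forecast that one contact would be appreciably shorter than the other does not hold. The path then carries these contacts on to a C1-C11 distance of 1.55 Å at the product end of the path and a C1-C6 distance of 1.57 Å.

How far have the bonds come at the saddle point? Charges are IAO charges and bond orders are Wiberg bond orders in the IAO basis, at B3LYP-D3(BJ)/def2-SVP. In these terms the two forming bonds carry a bond order of 0.37 for C1-C11 at the transition state and a bond order of 0.38 for C1-C6. C1-C11 has covered 42% of the way to its product bond order, and C1-C6 has covered 43% of the way to its product bond order. On average the two forming bonds stand at 42% of their change in bond order. The blind forecast that the transition state would be central holds: this is a central transition state. At the transition state, C1-C6 and C1-C11 are about equally far along. A further measure of the two contacts comes from the motion at the saddle point. C1-C11 makes up 49% of the stretching of the two forming bonds in the imaginary mode, and C1-C6 makes up 51% of the stretching of the two forming bonds in the imaginary mode.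

The remaining bonds of the two molecules are also in change at this point. The nitrogen-nitrogen links of the ring show a bond order of 1.61 for N2-N7 at the transition state and a bond order of 1.59 for N10-N4. At C11 the ring bonds have a bond order of 1.19 for C11-N2 and a bond order of 1.19 for C11-N4. At C6 the ring bonds have a bond order of 1.19 for N7-C6 and a bond order of 1.19 for C6-N10. The link between the isocyanide atoms has a bond order of 2.42 for C1-N5.

Charge on the reacting carbons comes next. The path starts from C1 with a charge of -0.09 e at the reactant end of the path and arrives at C1 with a charge of 0.09 e at the transition state. On the ring it starts from C11 with a charge of 0.23 e at the reactant end of the path and arrives at C11 with a charge of 0.19 e at the transition state. The opposite ring carbon starts from C6 with a charge of 0.23 e at the reactant end of the path and arrives at C6 with a charge of 0.19 e at the transition state. Over each whole molecule, partner A has given up 0.16 e of charge at the transition state, and partner B has taken up 0.16 e of charge at the transition state.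

Energies remain. The level is ωB97M-V/def2-TZVP//B3LYP-D3(BJ)/def2-SVP in the gas phase and the energies are given in free energy (harmonic, 1 M), unless something else is named; a barrier is counted from the complex of the two partners. Of the two frontier pairings between the molecules, the gap from the HOMO of partner A to the LUMO of partner B at B3LYP-D3(BJ)/def2-SVP, 4.9 eV, is larger than the gap from the HOMO of partner B to the LUMO of partner A at B3LYP-D3(BJ)/def2-SVP, 4.5 eV. The saddle point stands at a 13.4 kcal/mol barrier in electronic energy above the separated molecules at B3LYP-D3(BJ)/def2-SVP in the gas phase. The 0.0 kcal/mol of electronic energy to distort partner A, the 30.2 kcal/mol of electronic energy to distort partner B and the electronic interaction energy of -16.8 kcal/mol between them add up to the barrier of 13.4 kcal/mol in electronic energy above the separated molecules at B3LYP-D3(BJ)/def2-SVP in the gas phase. The two ends of the path are linked by a reaction energy of 1.3 kcal/mol in free energy (harmonic, 1 M) between the minima at the two ends of the path at ωB97M-V/def2-TZVP//B3LYP-D3(BJ)/def2-SVP in the gas phase. Last comes a 25.0 kcal/mol barrier in free energy (harmonic, 1 M) above the complex of the two partners at ωB97M-V/def2-TZVP//B3LYP-D3(BJ)/def2-SVP in the gas phase, and the blind forecast of 22.0 kcal/mol for the barrier in free energy (harmonic, 1 M) above the complex of the two partners at ωB97M-V/def2-TZVP//B3LYP-D3(BJ)/def2-SVP in the gas phase came out 3.0 kcal/mol too low.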